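`[Rh+2:2]<-1<-2<-3<-4(<-[c]5(C)[c]1(C)[c]4([c-]3(C)[c]52C)C)([O:6]C(=[O:1])C(C)(C)C)<-[n:3]1c(cccc1)-c1[cH:5]sc(Nc2ccc(cc2C)C)n1`

Our organic partner is a thiazole with a pyridine on one ring carbon and an arylamino group on another, and it sits on rhodium through the pyridine nitrogen N3. We put the step on the board: `[Rh+2:2]<-1<-2<-3<-4(<-[c]5(C)[c]1(C)[c]4([c-]3(C)[c]52C)C)([O:6]C(=[O:1])C(C)(C)C)<-[n:3]1c(cccc1)-c1[cH:5]sc(Nc2ccc(cc2C)C)n1>>[Rh+2:2]<-1<-2<-3<-45(<-[O:6]=C(C(C)(C)C)[OH:1])(<-[n:3]6ccccc6-c6nc(Nc7ccc(C)cc7C)s[c:5]56)<-[c-]5(C)[c]1([c]4(C)[c]2([c]35C)C)C`. In the starting complex Rh2 bears pentamethylcyclopentadienyl and pivalate. The pivalate reaches the metal through O6, and N3 completes the set around the methylated ring. Though it is not drawn, at the start C5 is in contact with Rh2. As drawn, Rh2-C5 and H5-O1 form, and C5-H5 breaks. What happens here is a carbon-hydrogen cleavage at rhodium in which a bound carboxylate takes the hydrogen. The complex is a cation with one charge, treated without a counterion. OrbMol v2 (a neural network potential) provided energies and geometries.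

A forecaster saw a note on the starting form, the drawing and the kind of step, and no number. The forecaster took the metal for a cationic, electron-poor centre, with the pyridine nitrogen N3 as anchor and O1 waiting as an internal base. The contact between C5 and Rh2 suggested a largely preorganised metallacycle and little reorganisation, though that contact also steadied the start. The amino group, pushing electron density toward C5 in the way of an enamine, and the ring sulfur made that carbon unusually nucleophilic, which pointed to a concerted, electrophilic proton transfer with much metal-carbon bonding before the proton left. The pivalate, basic enough to collect H5 readily, was thought to pay only a little for crowding against the methylated ring, and the forecaster judged the barrier modest and beneath that of a simple arene. The saddle point was pictured as fairly early in hydrogen transfer, with the metal-carbon distance already only a little beyond its final length. In the product, a strong metal-carbon bond and a chelate were set against the lost ionic carboxylate bond, and that loss seemed to cancel most of the gain, leaving the step slightly downhill.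

Now we turn to the calculation. OrbMol v2 aims to copy ωB97M-V/def2-TZVPD; a small network taught at that level on like steps corrected the electronic energies. Zero-point energy is not part of the electronic energies, while a hydrogen moves in this step. The measure is gas-phase electronic energy, from the first minimum. On that scale we write down a barrier of 4.5 kcal/mol. The barrier rests on a single starting conformer. The barrier is counted from the form with a free carboxylate arm, not from the chelate. The guess for the barrier, 9.0 kcal/mol, came out 4.5 kcal/mol too high. The second minimum sits 6.3 kcal/mol below the first. The forecast of -3.0 kcal/mol for the end minus the start was 3.3 kcal/mol too high.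

Next we follow the moving hydrogen. C5-H5 passes from 1.09 Å at the outset to 1.33 Å at the top. The guess for C5-H5 in the transition state, 1.30 Å, ended up 0.03 Å too short. H5-O1 is 1.28 Å at the top and 0.99 Å at the finish. At the top the angle C5-H5-O1 comes to 176°. Then we look at the new metal-carbon bond. Rh2-C5 comes to 2.18 Å at the top, against 2.34 Å at the outset and 2.04 Å at the finish. The forecast of 2.24 Å for Rh2-C5 in the transition structure turned out 0.06 Å too long. In the final drawing the acid stays on Rh2 through O6, while N3 and C5 both hold the metal, completing a ring through the pyridine and the thiazole. At the top Rh2-O6 comes to 2.10 Å; it is 2.06 Å at the outset and 2.18 Å at the finish. At the top Rh2-N3 stands at 2.12 Å; it is 2.11 Å at the outset and 2.12 Å at the finish. At the top the angle N3-Rh2-C5 is 77°, at the finish 78°. The angle O6-Rh2-C5 is 95° at the top.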